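On seeing `[H]/[N:2]=[C:8](\N)C[C:9](C)=[C:6](N)N>>C[C:9]12C[C:8]1(N)[NH:2][C:6]2(N)N` the forecaster thought of a cycloaddition inside one molecule. It reasoned that the carbon-nitrogen double bond between N2 and C8 would add across the carbon-carbon double bond between C9 and C6.

What does the drawing itself fix? N2 is doubly bonded to C8, and C8 also carries an amino group and a methylene bridge to C9. C9 bears the methyl group and is doubly bonded to C6, which carries two amino groups. On the product side C8-C9 forms and closes a three-membered ring with the methylene carbon. C6-N2 forms as well and closes a four-membered ring of C9, C8, N2 and C6. C6-C9 drops to a single bond, and so does C8-N2.

Which of the two new bonds should run ahead? The forecaster reasoned that the two amino groups on C6 would make C9 the electron-rich end of its double bond. It judged C8 with its two nitrogens to be the electrophilic end. It expected C9 to attack C8 and C6-N2 to trail, so C8-C9 should be the shorter of the two at the transition state.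

How high should the barrier be, and where on the path should the transition state lie? The forecaster thought the step would be strongly uphill. It reasoned that two pi bonds would be lost along with the conjugation around C8. It argued that positive charge on C6 and negative charge on N2 should ease the climb. It judged that the cost of the fused cage and the uphill course should decide the height. The forecaster concluded that the transition state should be late and resemble the cage.

Now to the calculation, and to the distances of the two new bonds. The optimised structure has a C8-C9 distance of 2.26 Å at the transition state. The forecast of 2.05 Å for C8-C9 came out 0.21 Å too short. Next on the path comes a C8-C9 distance of 1.54 Å at the product end of the path. The second ring bond appears with a C6-N2 distance of 1.56 Å at the transition state. The forecast of 2.35 Å for C6-N2 came out 0.79 Å too long. The closed ring then has a C6-N2 distance of 1.50 Å at the product end of the path.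

What motion carries the molecule across the saddle point? The structure there has a single imaginary frequency of 299i cm-1. C8-C9 makes up 58% of the stretching of the two forming bonds in the imaginary mode, and C6-N2 makes up 42% of the stretching of the two forming bonds in the imaginary mode.

How high is the climb? Energies are given in electronic energy at M06-2X/def2-TZVP//B3LYP-D3(BJ)/def2-SVP in the gas phase, unless something else is named, and a barrier is counted from the minimum at the reactant end of the path. Between the two ends the calculation finds a reaction energy of 30.3 kcal/mol in electronic energy between the minima at the two ends of the path at M06-2X/def2-TZVP//B3LYP-D3(BJ)/def2-SVP in the gas phase. For the saddle point, with the saddle point and the minima on both sides kept as optimised at B3LYP-D3(BJ)/def2-SVP, the barrier in electronic energy above the minimum at the reactant end of the path in the gas phase comes to 62.5 kcal/mol at B3LYP-D3(BJ)/def2-SVP, 60.5 kcal/mol at ωB97M-V/def2-TZVP and 62.4 kcal/mol at M06-2X/def2-TZVP. The blind forecast of 42.0 kcal/mol for the barrier in electronic energy above the minimum at the reactant end of the path at M06-2X/def2-TZVP//B3LYP-D3(BJ)/def2-SVP in the gas phase came out 20.4 kcal/mol too low.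

Two further measures come next: by bond order is meant the Wiberg bond order in the IAO basis, by charge the IAO charge, at B3LYP-D3(BJ)/def2-SVP. How is charge placed on the four reacting atoms? The account starts at C9, with -0.15 e on C9 at the reactant end of the path and -0.32 e on C9 at the transition state. Its partner in the old double bond has 0.22 e on C6 at the reactant end of the path and 0.33 e on C6 at the transition state. The nitrogen has -0.54 e on N2 at the reactant end of the path and -0.37 e on N2 at the transition state. The last of the four has 0.28 e on C8 at the reactant end of the path and 0.28 e on C8 at the transition state.

Where on the path does the transition state stand? The new bonds appear as C8-C9 with a bond order of 0.23 and C6-N2 with a bond order of 0.80. The old double bonds appear as C6-C9 with a bond order of 1.02 and C8-N2 with a bond order of 1.32. C8-C9 stands at 25% of its change in bond order, and C6-N2 stands at 86% of its change in bond order. Along the path the bonds change in one stage, and along the path C8-C9 lags behind C6-N2. The forecast that C8-C9 would run ahead and be the shorter of the two at the transition state does not hold. On average the two forming bonds stand at 55% of their change in bond order at the transition state. The blind forecast that the transition state would be late does not hold: the transition state is central.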